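Let us begin at the reactant end of the path, before any bond has started to change. You have the whole step in front of you, labels and all: `CC(=O)N(C)c1ccccc1[C:4]1=[CH:7][C:3](=[O:6])[C:5](=[O:8])[O:2]1>>CC(=O)N(C)c1ccccc1[C:4]([CH:7]=[C:3]=[O:6])=[O:2].[C-:5]#[O+:8]`. The step drawn here, read from left to right, is a loss of carbon monoxide from a furan-2,3-dione to an alpha-oxoketene.

What do you see on the left? One molecule, built around a five-membered ring of one oxygen and four carbons. Walk round that ring from the oxygen. O2 is bonded to C4 and to C5. C5 carries O8 as a carbonyl oxygen and is joined to C3. C3 carries O6 as a carbonyl oxygen of its own and is joined to C7. C7 bears a hydrogen and stands in a double bond to C4, which closes the circle.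

What else sits at the reacting atoms? C4 bears a benzene ring. On the carbon of that benzene ring next to the one bonded to C4 stands a nitrogen, and this nitrogen carries a methyl group and an acetyl group. C3 and C5 bear no substituent beyond their carbonyl oxygens and the ring atoms they are joined to. The benzene ring, the nitrogen and its two groups are drawn alike on both sides of the arrow.

Which bonds break? Two of them, O2-C5 and C5-C3. Both are bonds to C5, so C5 departs from the ring with O8 still attached. No new bond forms between atoms that were apart in the reactant.

And what becomes of the atoms left behind? The ring is now open, and they make a chain that runs O2, C4, C7, C3, O6. O2-C4 rises to a double bond, so O2 is now a ketone oxygen on C4. C7-C4 drops to a single bond. C3-C7 rises to a double bond, and C3 then stands in double bonds to both C7 and O6. C4 still bears the benzene ring, and C7 still bears its hydrogen. The departing pair is the second product: C5-O8 rises to a triple bond, and that is carbon monoxide. One molecule goes in on the left, and two come out on the right.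

At B3LYP-D3(BJ)/def2-SVP in the gas phase: electronic energies, counted from the minimum at the reactant end of the path; a bond's progress is the share made of its change in Wiberg bond order between the path's two ends. 28.2 kcal/mol up to the saddle point, +17.7 kcal/mol from end to end of the path. At the saddle point O2-C5 measures 2.04 Å (bond order 0.27) and C5-C3 measures 2.07 Å (bond order 0.37). At the saddle point the two breaking bonds have come 65% of their way on the mean; its class, 158 steps computed alike, has a median of 69%, with eight of ten from 65% to 74%: this step lies at the lower edge of that span, within a point of its end. Up to a reaction energy of +18.8 kcal/mol, their median, these steps make up the less uphill half, with saddle points at a median of 67%; the other half at 72%: in this class the bonds have come less far at the saddle points of the less uphill steps; this step is of the less uphill half. Beside two other classes computed alike, from the most downhill on, each with its median reaction energy and the median of how far the bonds have come at its saddle points: a 1,3-dipolar cycloaddition of a nitrile sulfide to an alkene, 410 steps: -33.6 kcal/mol, 27%; a hetero-Diels-Alder reaction of a diene with a heterodienophile, 614 steps: -15.4 kcal/mol, 43%; this step's class, 158 steps: +18.8 kcal/mol, 69%. Over the steps of this step's class the bond in O2-C5's place is the further along at the saddle point in 78 of every 100, the one in C5-C3's place in 0; in 22 the two are level or no call can be made; for this step no call can be made. In this step's class the bonds have come within 5 points of the class's median in eight of ten or more of the steps: so much to allow for on a next step of the class; less far the less uphill that next step is. At the more reliable ωB97M-V/def2-TZVP the median reaction energy for the 1,3-dipolar cycloaddition of a nitrile sulfide to an alkene would be about -44 kcal/mol in place of -33.6 kcal/mol.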